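`Clc1cccc([N:8]=[N+:6]=[N-:5])c1.CO/[CH:7]=[CH:2]/C=O`

The ring of five reacting atoms at the saddle point, N8, N6, N5, C7 and C2, belongs to the step `Clc1cccc([N:8]=[N+:6]=[N-:5])c1.CO/[CH:7]=[CH:2]/C=O>>CO[C@@H:7]1[N:5]=[N:6][N:8](c2cccc(Cl)c2)[C@H:2]1C=O`. As drawn, from left to right, this step is a 1,3-dipolar cycloaddition of an azide to an alkene. In the azide, N8 carries the benzene ring with its chlorine atom, and N5 is the terminal nitrogen. As drawn, the azide has a formal positive charge on N6 and a formal negative charge on N5; the product carries neither. In the alkene, C7 carries the methoxy group and C2 the aldehyde group. Two bonds form, N8-C2 and N5-C7, and a ring closes. C2-C7 drops to a single bond. N8-N6 drops to a single bond too. The transition state is s-trans: the carbonyl group on C2 has its oxygen on the side of its bond to C2 away from the double bond C2-C7.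

The saddle point and the minima on both sides were optimised at B3LYP-D3(BJ)/def2-SVP, and every other level named below is a single point on those structures. What does each of these levels make of this one barrier? And what does each make of the energy between the two sides of the step? The level is B3LYP-D3(BJ)/def2-SVP in the gas phase, the energies are given in electronic energy and a barrier is counted from the separated molecules, unless something else is named.

The shifts come first, one level after another. With B3LYP-D3(BJ)/def2-SVP as the reference, B3LYP/6-31G(d)//B3LYP-D3(BJ)/def2-SVP gives a barrier, counted from the separated molecules, that is 5.6 kcal/mol higher, in electronic energy in the gas phase. Two levels then share one functional and differ in basis set. With B3LYP-D3(BJ)/def2-SVP as the reference, M06-2X/6-311+G(d,p)//B3LYP-D3(BJ)/def2-SVP gives a barrier, counted from the separated molecules, that is 5.5 kcal/mol higher, in electronic energy in the gas phase. With B3LYP-D3(BJ)/def2-SVP as the reference, M06-2X/6-31G(d)//B3LYP-D3(BJ)/def2-SVP gives a barrier, counted from the separated molecules, that is 3.5 kcal/mol higher, in electronic energy in the gas phase. Two further levels remain, each with a functional and a basis set of its own. With B3LYP-D3(BJ)/def2-SVP as the reference, ωB97M-V/def2-TZVP//B3LYP-D3(BJ)/def2-SVP gives a barrier, counted from the separated molecules, that is 6.3 kcal/mol higher, in electronic energy in the gas phase. The last of them completes the series: with B3LYP-D3(BJ)/def2-SVP as the reference, ωB97X-D/6-311+G(d,p)//B3LYP-D3(BJ)/def2-SVP gives a barrier, counted from the separated molecules, that is 5.6 kcal/mol higher, in electronic energy in the gas phase.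

The barriers themselves come in the same order of levels, headed by the level of the optimisation. With the saddle point and the minima on both sides kept as optimised at B3LYP-D3(BJ)/def2-SVP, the barrier in electronic energy above the separated molecules in the gas phase comes to 18.3 kcal/mol at B3LYP-D3(BJ)/def2-SVP, 23.9 kcal/mol at B3LYP/6-31G(d), 23.8 kcal/mol at M06-2X/6-311+G(d,p), 21.8 kcal/mol at M06-2X/6-31G(d), 24.6 kcal/mol at ωB97M-V/def2-TZVP and 23.9 kcal/mol at ωB97X-D/6-311+G(d,p).

The second question concerns the two sides of the step, the reactants `[N-]=[N+]=Nc1cccc(Cl)c1` and `CO/C=C/C=O` on one and the product `CO[C@@H]1N=NN(c2cccc(Cl)c2)[C@H]1C=O` on the other. In the same order of levels, the calculation opens with a reaction energy that comes to -16.9 kcal/mol between the separate, relaxed molecules of the two sides, in electronic energy at B3LYP-D3(BJ)/def2-SVP in the gas phase. Next stands a reaction energy that comes to -11.4 kcal/mol between the separate, relaxed molecules of the two sides, in electronic energy at B3LYP/6-31G(d)//B3LYP-D3(BJ)/def2-SVP in the gas phase. The pair that shares one functional starts with a reaction energy that comes to -21.4 kcal/mol between the separate, relaxed molecules of the two sides, in electronic energy at M06-2X/6-311+G(d,p)//B3LYP-D3(BJ)/def2-SVP in the gas phase. Its second member yields a reaction energy that comes to -24.5 kcal/mol between the separate, relaxed molecules of the two sides, in electronic energy at M06-2X/6-31G(d)//B3LYP-D3(BJ)/def2-SVP in the gas phase. Then comes a reaction energy that comes to -21.6 kcal/mol between the separate, relaxed molecules of the two sides, in electronic energy at ωB97M-V/def2-TZVP//B3LYP-D3(BJ)/def2-SVP in the gas phase. The series ends with a reaction energy that comes to -21.1 kcal/mol between the separate, relaxed molecules of the two sides, in electronic energy at ωB97X-D/6-311+G(d,p)//B3LYP-D3(BJ)/def2-SVP in the gas phase.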